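How does this peroxy acid put an oxygen onto this chlorinated alkene, and how high is the barrier for that step?

Start with the drawing: `O=C/[CH:9]=[CH:7]/Cl.FC(F)(F)[C:3](=[O:4])[O:8][OH:1]>>O=C[C@H:9]1[C@H:7](Cl)[O:1]1.FC(F)(F)[C:3]([OH:4])=[O:8]`. In the alkene, C9 and C7 are the two carbons of the double bond. C7 carries the chlorine atom and one hydrogen. C9 carries the aldehyde group and one hydrogen, so each end of the double bond bears a different group.

Now the peroxy acid. The trifluoromethyl group stands on C3, and C3 is the carbonyl carbon: O4 is its double-bonded oxygen and O8 its single-bonded one. O8 is joined to O1, and O1 carries H1. The chain therefore runs from C3 through O8 and O1 to H1, and O1 is the outer oxygen of the peroxide link.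

Next, read the right-hand side. O1 now stands in a three-membered ring with C9 and C7. This is an epoxide, and its two carbons keep their groups: the aldehyde group on C9, the chlorine on C7. So the oxygen handed over to the alkene is O1, the outer one. The other product is trifluoroacetic acid, where the former H1 stands on O4 and O8 is the carbonyl oxygen. The two oxygens on C3 have traded roles.

From those two sides we can list the bonds. C9-O1 forms and C7-O1 forms, which closes the ring. O1-O8 breaks, and O1-H1 breaks. H1-O4 forms, so the hydrogen ends up on the oxygen that was drawn as the carbonyl oxygen. C9-C7 drops to a single bond, C3-O4 drops to a single bond, and O8-C3 rises to a double bond. All eight changes belong to one step, so your question comes down to the height of its saddle point.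

No structure was relaxed in a solvent: each number there rests on single points at the gas-phase geometries and is set against the gas phase; energies are electronic, at B3LYP-D3(BJ)/def2-SVP, the barrier counted from the complex of the two partners; 0.5 kcal/mol or less counts as about the same. The calculation gives this step a barrier of 23.6 kcal/mol in the gas phase. For acetonitrile, the conductor-like model lowers the barrier by 5.2 kcal/mol; SMD lowers it by 5.0 kcal/mol. For toluene, the conductor-like model lowers the barrier by 2.8 kcal/mol; SMD lowers it by 2.4 kcal/mol. In the conductor-like model the barrier comes out 2.4 kcal/mol lower in acetonitrile than in toluene. The charges are IAO charges. The named atoms are, as drawn, the alkene carbons C9 and C7, the peroxide oxygens O1 and O8, the carbonyl carbon C3 with its oxygen O4, and the hydrogen H1, and the bonds that change at them are C9-O1, C7-O1, H1-O4, O1-H1, O1-O8, O8-C3, C9-C7 and C3-O4. At the transition state the named atoms bear 0.12 e more charge, signs aside, than at the reactant end of the path. Of every 100 steps computed alike whose named atoms bear over 0.10 e more charge, signs aside, at the transition state, acetonitrile in the conductor-like model lowers the barrier in 62, leaves it about the same in 21 and raises it in 17: this step is one of the 62 with the lower barrier; in SMD acetonitrile lowers this step's barrier.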